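The structures come first. The diene `C[C:3](=[CH2:4])[C:5](F)=[CH2:2]` carries a methyl group on C3 and a fluorine on C5, and it stays the same across the two reactions. Its partner in the fluoro member is the aldehyde `FC[CH:1]=[O:9]`, with a fluorine on the carbon next to C1. In the dimethylcarbamoyl member the aldehyde is `CN(C)C(=O)C[CH:1]=[O:9]`, with the dimethylcarbamoyl group on that same carbon. The fluoro reaction as drawn is `C[C:3](=[CH2:4])[C:5](F)=[CH2:2].FC[CH:1]=[O:9]>>C[C:3]1=[C:5](F)[CH2:2][O:9][C@H:1](CF)[CH2:4]1`. Two bonds form, C4-C1 and C2-O9. C3-C5 rises to a double bond, while C4-C3, C5-C2 and C1-O9 each drop to a single bond. The changed group stands next to C1, an atom that gains a bond.

What could one claim from the drawing alone? The forecaster reasoned that anything making the carbonyl more electrophilic would pull the barrier down. It judged that fluorine would act as a strong inductive acceptor close to C1. The forecaster thought the amide group would pull more weakly at C1. It expected dispersion contact of the amide group to claw back part of that advantage. The forecaster concluded that the fluoro member would have the lower barrier and that the gap would be moderate.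

The energies need a footing: the level is ωB97M-V/def2-TZVP//B3LYP-D3(BJ)/def2-SVP in the gas phase, the energies are given in electronic energy and a barrier is counted from the separated molecules, unless something else is named. The members are compared by their endo transition states, and the exo ones are left out. The blind forecast that the fluoro member would have the lower barrier holds: the barrier in electronic energy above the separated molecules at ωB97M-V/def2-TZVP//B3LYP-D3(BJ)/def2-SVP in the gas phase for the fluoro member, 23.9 kcal/mol, is lower than that for the dimethylcarbamoyl member, 26.5 kcal/mol. As for the size of the gap, the blind forecast of 1.5 kcal/mol for the gap by which the fluoro member would lie below the other, both barriers taken in electronic energy above the separated molecules at ωB97M-V/def2-TZVP//B3LYP-D3(BJ)/def2-SVP in the gas phase, came out 1.1 kcal/mol too small, which counts as a hit. In the calculation, the barrier in electronic energy above the separated molecules at ωB97M-V/def2-TZVP//B3LYP-D3(BJ)/def2-SVP in the gas phase of the dimethylcarbamoyl member lies 2.6 kcal/mol above that of the fluoro member.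

A barrier alone leaves the saddle points unseen, and a sceptic wants to look at them. The changed group stands next to C1. The bond to ask about next is C4-C1, and beside it C2-O9. The charges are IAO charges and the bond orders are of Wiberg's kind, in the IAO basis, at B3LYP-D3(BJ)/def2-SVP.

How do these two bonds stand against each other in each member? C4-C1 is further along than C2-O9 at the transition state of the fluoro member, and C4-C1 is further along than C2-O9 at the transition state of the dimethylcarbamoyl member. Do the lengths of these bonds, or the charges on the four atoms that carry them, tell the members apart? The two members are about the same in the C4-C1 distance, the C2-O9 distance, the charge on C4, the charge on C2, the charge on C1 and the charge on O9, all at the transition state.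

Where on the path does each saddle point stand? The transition state is central in both members. And where does the step end? The reaction energy in electronic energy between the separate, relaxed molecules of the two sides at ωB97M-V/def2-TZVP//B3LYP-D3(BJ)/def2-SVP in the gas phase for the fluoro member, -29.1 kcal/mol, and that for the dimethylcarbamoyl member, -28.2 kcal/mol, are about the same.

One question remains: how far do the two barriers hang on the method? The barrier in electronic energy above the separated molecules at B3LYP-D3(BJ)/def2-SVP in the gas phase for the dimethylcarbamoyl member, 20.5 kcal/mol, is higher than that for the fluoro member, 16.7 kcal/mol.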